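Read the drawing before anything else: `Fc1ccc([N:5]=[N+:7]=[N-:3])cc1.COC[C:8]#[CH:4]>>COC[c:8]1[n:5](-c2ccc(F)cc2)[n:7][n:3][cH:4]1`. N5 carries the fluorophenyl ring, C8 carries the methoxymethyl group through its methylene carbon, and C4 carries a hydrogen. N3 is the far end of the azide chain, with N7 between it and N5. N5-C8 and N3-C4 are the new bonds. The drawn product holds a five-membered ring of three nitrogens and two carbons. As drawn, from left to right, this step is a 1,3-dipolar cycloaddition of an azide to an alkyne.

What would one expect from this much? The forecaster reasoned that neither partner was strongly activated. It expected a weak orbital match between the azide and the alkyne. The forecaster thought the methoxymethyl group on C8 would push the barrier up beside the aryl-bearing N5. The forecaster expected a downhill step because new sigma bonds and a new ring would replace pi bonds. It thought the methoxymethyl group would trim that release.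

What has to be pinned down before a barrier means anything? It needs a kind of energy, a zero and a level. The level is ωB97M-V/def2-TZVP//B3LYP-D3(BJ)/def2-SVP in the gas phase, the energies are given in electronic energy and a barrier is counted from the separated molecules, unless something else is named. The calculation finds a barrier that comes to 17.4 kcal/mol above the separated molecules, in electronic energy at ωB97M-V/def2-TZVP//B3LYP-D3(BJ)/def2-SVP in the gas phase. The blind forecast of 27.0 kcal/mol for the barrier in electronic energy above the separated molecules at ωB97M-V/def2-TZVP//B3LYP-D3(BJ)/def2-SVP in the gas phase was 9.6 kcal/mol too high.

But is bare electronic energy the number to trust? Vibrations come next. Zero-point motion brings a barrier that comes to 18.4 kcal/mol above the separated molecules, in electronic energy with zero-point energy at ωB97M-V/def2-TZVP//B3LYP-D3(BJ)/def2-SVP in the gas phase. Enthalpy brings a barrier that comes to 17.9 kcal/mol above the separated molecules, in enthalpy at ωB97M-V/def2-TZVP//B3LYP-D3(BJ)/def2-SVP in the gas phase. What happens once free energy is asked for? The harmonic treatment yields a barrier that comes to 30.9 kcal/mol above the separated molecules, in free energy (harmonic, 1 atm) at ωB97M-V/def2-TZVP//B3LYP-D3(BJ)/def2-SVP in the gas phase. Does the handling of the low modes change the answer? The treatment after Grimme yields a barrier that comes to 31.9 kcal/mol above the separated molecules, in free energy (low modes after Grimme, 1 atm) at ωB97M-V/def2-TZVP//B3LYP-D3(BJ)/def2-SVP in the gas phase.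

One more choice remains, the standard state. A standard state for dissolved molecules names the reference concentration at which each free energy is quoted, in place of a reference pressure. The harmonic route now gives a barrier that comes to 29.0 kcal/mol above the separated molecules, in free energy (harmonic, 1 M) at ωB97M-V/def2-TZVP//B3LYP-D3(BJ)/def2-SVP in the gas phase. The route after Grimme gives a barrier that comes to 30.0 kcal/mol above the separated molecules, in free energy (low modes after Grimme, 1 M) at ωB97M-V/def2-TZVP//B3LYP-D3(BJ)/def2-SVP in the gas phase.

One question is still open: from where is the count made? Everything so far starts at the separated molecules. The partners also have a complex, a minimum of its own at the reactant end of the path. From that complex, the calculation reports a barrier that comes to 23.0 kcal/mol above the complex of the two partners, in electronic energy at ωB97M-V/def2-TZVP//B3LYP-D3(BJ)/def2-SVP in the gas phase. Its free-energy counterpart is a barrier that comes to 25.4 kcal/mol above the complex of the two partners, in free energy (harmonic, 1 M) at ωB97M-V/def2-TZVP//B3LYP-D3(BJ)/def2-SVP in the gas phase. How far apart do the two zeros lie? Counted from the complex of the two partners the barrier in electronic energy at B3LYP-D3(BJ)/def2-SVP in the gas phase is 7.6 kcal/mol higher than counted from the separated molecules. The depth of the complex is no sharp number here: in a double-zeta basis close partners borrow each other's basis functions, and that lowers both the complex and the transition state by a few kcal/mol against the separated molecules.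

Where does the step lead, once the ring has closed? The step has a reaction energy of -74.1 kcal/mol between the separate, relaxed molecules of the two sides, in electronic energy at ωB97M-V/def2-TZVP//B3LYP-D3(BJ)/def2-SVP in the gas phase. The blind forecast of -60.0 kcal/mol for the reaction energy in electronic energy between the separate, relaxed molecules of the two sides at ωB97M-V/def2-TZVP//B3LYP-D3(BJ)/def2-SVP in the gas phase was 14.1 kcal/mol too high. The step shows a reaction energy of -68.5 kcal/mol between the minima at the two ends of the path, in electronic energy at ωB97M-V/def2-TZVP//B3LYP-D3(BJ)/def2-SVP in the gas phase. The calculation also has a reaction energy of -67.1 kcal/mol between the minima at the two ends of the path, in electronic energy at B3LYP-D3(BJ)/def2-SVP in the gas phase.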